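The forecaster thought at once of a hydrogen transfer across a small ring. The reactant `O=CCCCO` carries an aldehyde group at one end of a four-carbon chain and a hydroxyl group at the other. In the step `O[CH2:7][CH2:8][CH2:5][CH:2]=[O:9]>>[O+:9]#[C-:2].O[CH3:7].[CH2:5]=[CH2:8]` the aldehyde hydrogen H2 leaves C2 and ends on the carbinol carbon C7. The bonds C7-C8 and C5-C2 break. The fragments are `[C-:2]#[O+:9]`, `[CH3:7]O` and `[CH2:5]=[CH2:8]`. H2, C2, C5, C8 and C7 make up the cyclic array, and O9 lies outside it.

The forecaster reasoned that a ring of this size would be an awkward frame for handing over a hydrogen. It reasoned further that the breaking carbon-carbon bonds would cost much, and that the bonding won in return would repay only part of it. The hydroxyl group on C7 was thought to give no real help. The forecaster concluded that the barrier should be very high. The same reasoning led it to expect a transition state close to the products. The forecaster pictured C5-C2 as strongly stretched there. It expected the new C7-H2 contact to be fairly short already, and it expected the hydrogen to be past the midpoint of its transfer.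

The geometry of the optimised saddle point comes before any energy. For the hydrogen in flight the calculation finds a C7-H2 distance of 1.45 Å at the transition state, to be set beside a C7-H2 distance of 1.11 Å at the product end of the path. On that distance, the blind forecast of 1.40 Å for C7-H2 at the transition state came out 0.05 Å too short, which counts as a hit. On the side that the hydrogen leaves, the structure has a C2-H2 distance of 1.28 Å, against a C2-H2 distance of 1.13 Å at the reactant end of the path. Between the two contacts of H2, C2-H2 at the transition state, 1.28 Å, is shorter than C7-H2, 1.45 Å.

The carbon skeleton is the next thing to look at. The bond at the aldehyde carbon starts from a C5-C2 distance of 1.51 Å at the reactant end of the path and shows a C5-C2 distance of 1.74 Å at the transition state. The forecast of 2.20 Å for C5-C2 came out 0.46 Å too long. The other bond, at the carbinol carbon, starts from a C7-C8 distance of 1.53 Å at the reactant end of the path and shows a C7-C8 distance of 2.51 Å at the transition state. Set side by side, C5-C2 at the transition state, 1.74 Å, is shorter than C7-C8, 2.51 Å.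

Lengths of different kinds of bond are awkward to compare directly, and bond orders give a common scale. A word on definitions: the charges are IAO charges and the bond orders are of Wiberg's kind, in the IAO basis, at B3LYP-D3(BJ)/def2-SVP. On this scale C7-C8 has covered 66% of the way to its product bond order at the transition state, whereas C5-C2 has covered 33% of the way to its product bond order. For the hydrogen, C2-H2 has covered 38% of the way to its product bond order and C7-H2 has covered 39% of the way to its product bond order. The forecast that the hydrogen would be past the midpoint of its transfer therefore does not hold. Among the breaking bonds, C7-C8 is further along than C5-C2 at the transition state, and C2-H2 and C5-C2 are about equally far along at the transition state. The two bonds that only change their order are found as C2-O9 with a bond order of 2.05 at the transition state and C8-C5 with a bond order of 1.32. The analysis also yields a synchronicity of 0.83 at the transition state, and the path has a single stage. Over the whole set, on average the four forming and breaking bonds stand at 44% of their change in bond order at the transition state. As to where the saddle point stands along the path, the blind forecast that the transition state would be late does not hold: the saddle point is central.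

What remains is the height of the saddle point. The convention is this: unless something else is named, an energy here is an electronic energy at M06-2X/def2-TZVP on geometries from B3LYP-D3(BJ)/def2-SVP in the gas phase, and a barrier is counted from the minimum at the reactant end of the path. The three fragments lie at a reaction energy of 24.0 kcal/mol in electronic energy between the minima at the two ends of the path at M06-2X/def2-TZVP//B3LYP-D3(BJ)/def2-SVP in the gas phase. For the climb itself the computation yields a 96.1 kcal/mol barrier in electronic energy above the minimum at the reactant end of the path at M06-2X/def2-TZVP//B3LYP-D3(BJ)/def2-SVP in the gas phase. Against this figure, the blind forecast of 75.0 kcal/mol for the barrier in electronic energy above the minimum at the reactant end of the path at M06-2X/def2-TZVP//B3LYP-D3(BJ)/def2-SVP in the gas phase came out 21.1 kcal/mol too low.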